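Two bonds have to be made in `Clc1ccccc1[N:8]=[N+:4]=[N-:9].CS(=O)(=O)/[CH:3]=[CH:1]/C>>CS(=O)(=O)[C@H:3]1[N:9]=[N:4][N:8](c2ccccc2Cl)[C@@H:1]1C`: N8-C1 and N9-C3. No bond is drawn as broken outright, while C1-C3 and N4-N8 each drop to a single bond. N8 carries the chlorophenyl ring, C3 carries the methylsulfonyl group and C1 carries the methyl group. The product holds a five-membered ring. As drawn, from left to right, this step is a 1,3-dipolar cycloaddition of an azide to an alkene.

A sceptic looks at this drawing and needs to know three things before believing anything said about it. How high is the barrier between these two molecules and that ring? Which energy does the word barrier refer to? And how much of the answer belongs to the molecules, and how much to the method chosen? The convention has to be settled before any figure: what follows is electronic energy at ωB97M-V/def2-TZVP on geometries from B3LYP-D3(BJ)/def2-SVP in the gas phase, with each barrier counted from the separated molecules, wherever nothing else is named. The saddle point of this step carries a barrier that comes to 15.2 kcal/mol in electronic energy above the separated molecules at ωB97M-V/def2-TZVP//B3LYP-D3(BJ)/def2-SVP in the gas phase.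

That figure holds the electronic energy alone. What does the zero-point term do to it? Counting that term, the saddle point has a barrier that comes to 16.3 kcal/mol in electronic energy with zero-point energy above the separated molecules at ωB97M-V/def2-TZVP//B3LYP-D3(BJ)/def2-SVP in the gas phase. As a check on the size of that step, at B3LYP-D3(BJ)/def2-SVP in the gas phase, electronic energy with zero-point energy in place of electronic energy raises the barrier, counted from the separated molecules, by 1.1 kcal/mol.

The enthalpy of activation is the difference in enthalpy between the saddle point and the separated molecules. What does the saddle point have in that currency? It has a barrier that comes to 15.9 kcal/mol in enthalpy above the separated molecules at ωB97M-V/def2-TZVP//B3LYP-D3(BJ)/def2-SVP in the gas phase. As a check again, at B3LYP-D3(BJ)/def2-SVP in the gas phase, enthalpy in place of electronic energy moves the barrier, counted from the separated molecules, by 0.7 kcal/mol: the two values count as about the same.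

The next question concerns the treatment of the vibrations, which has to be named before a figure means anything. Beginning with the harmonic treatment, the saddle point has a barrier that comes to 29.6 kcal/mol in free energy (harmonic, 1 atm) above the separated molecules at ωB97M-V/def2-TZVP//B3LYP-D3(BJ)/def2-SVP in the gas phase. Beside it stands the shift: at B3LYP-D3(BJ)/def2-SVP in the gas phase, free energy (harmonic, 1 atm) in place of electronic energy raises the barrier, counted from the separated molecules, by 14.4 kcal/mol.

Are the low modes a weak spot? Replacing their treatment gives a barrier that comes to 30.9 kcal/mol in free energy (low modes after Grimme, 1 atm) above the separated molecules at ωB97M-V/def2-TZVP//B3LYP-D3(BJ)/def2-SVP in the gas phase. For this treatment, at B3LYP-D3(BJ)/def2-SVP in the gas phase, free energy (low modes after Grimme, 1 atm) in place of electronic energy raises the barrier, counted from the separated molecules, by 15.7 kcal/mol.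

That leaves the standard state, which has to be named too. The harmonic route arrives at a barrier that comes to 27.7 kcal/mol in free energy (harmonic, 1 M) above the separated molecules at ωB97M-V/def2-TZVP//B3LYP-D3(BJ)/def2-SVP in the gas phase. For that choice, at B3LYP-D3(BJ)/def2-SVP in the gas phase, free energy (harmonic, 1 M) in place of electronic energy raises the barrier, counted from the separated molecules, by 12.5 kcal/mol. The route through the low modes arrives at a barrier that comes to 29.0 kcal/mol in free energy (low modes after Grimme, 1 M) above the separated molecules at ωB97M-V/def2-TZVP//B3LYP-D3(BJ)/def2-SVP in the gas phase. Here, at B3LYP-D3(BJ)/def2-SVP in the gas phase, free energy (low modes after Grimme, 1 M) in place of electronic energy raises the barrier, counted from the separated molecules, by 13.8 kcal/mol.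

Then comes the method itself: what do other levels give on unchanged structures? With the saddle point and the minima on both sides kept as optimised at B3LYP-D3(BJ)/def2-SVP, the barrier in electronic energy above the separated molecules in the gas phase comes to 9.2 kcal/mol at B3LYP-D3(BJ)/def2-SVP, 8.2 kcal/mol at B3LYP-D3(BJ)/6-31G(d), 13.9 kcal/mol at M06-2X/6-311+G(d,p), 13.4 kcal/mol at M06-2X/6-31G(d) and 15.2 kcal/mol at ωB97M-V/def2-TZVP. The sceptic also asks for each gap to the level of the geometry. With B3LYP-D3(BJ)/def2-SVP as the reference, M06-2X/6-311+G(d,p)//B3LYP-D3(BJ)/def2-SVP gives a barrier, counted from the separated molecules, that is 4.7 kcal/mol higher, in electronic energy in the gas phase. Next to it, with B3LYP-D3(BJ)/def2-SVP as the reference, M06-2X/6-31G(d)//B3LYP-D3(BJ)/def2-SVP gives a barrier, counted from the separated molecules, that is 4.2 kcal/mol higher, in electronic energy in the gas phase.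

And where does the step lead? The path ends with a reaction energy that comes to -19.6 kcal/mol in electronic energy between the minima at the two ends of the path at B3LYP-D3(BJ)/def2-SVP in the gas phase. The same two minima show a reaction energy that comes to -24.0 kcal/mol in electronic energy between the minima at the two ends of the path at ωB97M-V/def2-TZVP//B3LYP-D3(BJ)/def2-SVP in the gas phase.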